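As you read the step as drawn, look at the groups on the reacting atoms: `C[C:6](CO)=[CH2:9].C[C:2](=[O:1])[O:4][OH:7]>>C[C@@:6]1(CO)[CH2:9][O:7]1.C[C:2]([OH:1])=[O:4]`. As drawn, from left to right, this step is an epoxidation of an alkene by a peracid (the Prilezhaev reaction).

What sits on the alkene? C6 carries a methyl group and a hydroxymethyl group. The other end of the double bond, C9, is a methylene end with two hydrogens and no further substituent. One alkene carbon therefore bears two carbon groups, and the other bears none.

Now the peracid. C2 carries a methyl group, a double bond to O1 and a single bond to O4. O4 is bonded to O7, and O7 carries the hydrogen H7. You can read a chain from C2 through O4 and O7 to H7, with O1 on C2 as a side branch.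

Which atom reaches the alkene? It is O7, the peroxide oxygen that carries H7. C6-O7 forms, C9-O7 forms, and C9-C6 drops to a single bond. Which bonds break at O7? O7-O4 breaks, and O7-H7 breaks. Where does H7 end up? It ends up on O1, where H7-O1 is a new bond. At C2, the two carbon-oxygen bonds change as well: C2-O1 drops to a single bond, and O4-C2 rises to a double bond.

What comes out? The new feature of the first product is a three-membered ring of C6, C9 and O7, an epoxide. C6 now bears four different groups and is drawn with one configuration. The second product is the carboxylic acid, with the former H7 on O1.

Both barriers are electronic energies in the gas phase, counted from the separated molecules, on geometries from B3LYP-D3(BJ)/def2-SVP. This step's barrier reads 23.8 kcal/mol at M06-2X/def2-TZVP and 19.9 kcal/mol at ωB97M-V/def2-TZVP, a move by -3.9 kcal/mol. For that change the class's median is -3.9 kcal/mol over 176 steps computed alike; eight of ten lie between -4.4 kcal/mol and -3.1 kcal/mol; this step lies inside that span. A next step of this class computed alike: its barrier at M06-2X/def2-TZVP plus the class's median, give or take 0.8 kcal/mol, is what to expect at ωB97M-V/def2-TZVP: it held in eight of ten or more of these steps. On this step itself 23.8 kcal/mol with the median added gives 19.9 kcal/mol, 0.0 kcal/mol from the 19.9 kcal/mol at ωB97M-V/def2-TZVP: within that allowance; with nothing added the two barriers lie 3.9 kcal/mol apart; this step is one of the 176 steps counted.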